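`Cl/[CH:3]=[CH:1]\[CH2:6][O:5][CH:9]=[CH2:4]>>Cl[C@@H:3]([CH2:4][CH:9]=[O:5])[CH:1]=[CH2:6]`

`C[Si](C)(C)/[CH:3]=[CH:1]\[CH2:6][O:5][CH:9]=[CH2:4]>>C[Si](C)(C)[C@@H:3]([CH2:4][CH:9]=[O:5])[CH:1]=[CH2:6]`

The pair shown is made of two reactions of a single class: from left to right as drawn, a Claisen-type [3,3]-sigmatropic rearrangement of an allyl vinyl or allyl aryl ether, sulfide or amine each time.

What stays the same in the chloro member and the trimethylsilyl member is the frame. The left-hand side of each is an ether whose oxygen, O5, links a vinyl unit, C9 and C4, to an allyl unit, C6, C1 and C3. The right-hand side of each is an open-chain aldehyde with a terminal alkene: C9 is the aldehyde carbon, C4 the methylene next to it, C3 the branch carbon, and C1 and C6 the vinyl end.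

For both members, the right-hand side has a bond that the left-hand side lacks: C4-C3 forms, joining the two ends of the chain. The O5-C6 bond is gone. C9-O5 rises to a double bond, and so does C6-C1, while C4-C9 and C1-C3 each drop to a single bond.

The one group changed is the one on C3: a chloro group in the chloro member, a trimethylsilyl group in the trimethylsilyl member. On the left-hand side it sits directly on C3, an alkene carbon double-bonded to C1. On the right-hand side it sits on that same atom, now bonded to C4 and C1 by single bonds, so in both structures the group stands directly on an atom whose bonds change.

Lower means further towards the negative; at 1.0 kcal/mol or less apart, two reaction energies are too close to call; structures are not part of the comparison: reactants and products are the gas-phase ones in both media; both reaction energies are defined alike: the difference between the reactant and the product, each at its lowest located minimum, with the left-hand side subtracted; the four reaction energies are electronic energies, computed at B3LYP-D3(BJ)/def2-SVP.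

Taken in the gas phase, the reaction energy is -14.5 kcal/mol in the chloro member's case and -18.5 kcal/mol in the trimethylsilyl member's; the two differ by 4.0 kcal/mol, with the trimethylsilyl member the lower.

The reaction energies in a conductor-like polarizable continuum model of acetonitrile are -16.9 kcal/mol (the chloro member) and -19.2 kcal/mol (the trimethylsilyl member): the trimethylsilyl member is lower in reaction energy by 2.3 kcal/mol.

On paper, the trimethylsilyl member's reaction forwards and the chloro member's backwards add up to an exchange, whose energy is the trimethylsilyl member's reaction energy less the chloro member's.

Putting the conductor-like model of acetonitrile in place of the gas phase shifts the chloro member's reaction energy by -2.4 kcal/mol and the trimethylsilyl member's by -0.7 kcal/mol; the difference was -4.0 kcal/mol and becomes -2.3 kcal/mol: a change of 1.7 kcal/mol.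

For this class the count runs over 1,477 pairs, which draw on 1,515 reactions: a pair's difference changes by a median of 0.5 kcal/mol, against 1.1 kcal/mol for a reaction energy alone, both as sizes; in eight pairs out of ten the change is 1.1 kcal/mol or less; ranking is possible in the gas phase for 1,083 pairs: in the conductor-like model of acetonitrile the ranking comes out the same in 952, opposite in none, too close to call in 131; that count includes this pair.

In the case of one more pair from this class, take the difference as it stands in the gas phase and use that value in the conductor-like model of acetonitrile: eight pairs out of ten stay within 1.1 kcal/mol; the lower member stays the lower in 952 of 1,083 pairs that can be ranked; single reaction energies are shifted at least twice as much, 1.1 kcal/mol against 0.5 kcal/mol in the median; what is measured is the change of medium, not the error of the continuum model.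

Carried over unchanged, this pair's difference would be off by 1.7 kcal/mol, outside the 1.1 kcal/mol allowed; the trimethylsilyl member stays the lower member, in the gas phase and in the conductor-like model of acetonitrile.

How often such an estimate holds was counted on some computed cases of the class; for further cases it may hold less often.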